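As drawn, `COC(=O)[c:3]1[n:4][n:9][cH:11][n:5][n:10]1.Br[C:6]#[CH:1]>>COC(=O)[C@:3]12[N:4]=[N:9][C@H:11]([N:5]=[N:10]1)[C:6](Br)=[CH:1]2` carries a methyl ester group on C3, hydrogen on C11, bromine on C6 and hydrogen on C1, and these four carbons are the reacting atoms. As drawn, from left to right, this step is a Diels-Alder reaction of an azine with an alkyne. On the left stand two molecules. One is a tetrazine: a six-membered ring of four nitrogen atoms and two carbon atoms, with C3 and C11 opposite each other, N4 and N9 forming the adjacent nitrogen pair between them on one side, and N10 and N5 the pair on the other. The other is bromoacetylene, a two-carbon chain with C1-C6 as its triple bond. On the right stands one molecule, a bicyclic compound in which C3 and C11 are the bridgeheads and three two-atom bridges span them. Two bonds are new: C3-C1 and C11-C6. This pairing links the ester-bearing carbon to the hydrogen-bearing end of the alkyne, and the hydrogen-bearing ring carbon to the bromine-bearing end. No bond breaks outright in the drawing. C1-C6 is a double bond in the product. Within the former ring, C3-N4, C3-N10, N5-C11 and N9-C11 drop to single bonds, while N4-N9 and N10-N5 rise to double bonds. In this class two molecules become one; energies, geometries and harmonic frequencies alike come from B3LYP-D3(BJ)/def2-SVP, gas phase; for both reaction energies the reactant side's energy is taken off the product side's: a difference between the separate, relaxed molecules of the two sides; free energies are for ideal gases at 298.15 K, each species at 1 atm; the entropy term of a correction is minus that temperature times the change of entropy, so a loss of entropy gives it a plus sign. This step's reaction energy is -49.0 kcal/mol in electronic energy and -33.1 kcal/mol in free energy: a correction of +15.9 kcal/mol. The entropy term alone comes to +14.2 kcal/mol: the product is one molecule where two moved and turned freely, and that motion is now vibration; zero-point energy and thermal enthalpy make up the other +1.7 kcal/mol of the correction. Class aside, over 30,148 computed steps in which two molecules become one, none larger than 28 non-hydrogen atoms, the corrections have +18.1 kcal/mol as their median, and four in five of them lie from +16.0 kcal/mol to +19.8 kcal/mol; for a similar step of a class not counted here the rule by the count of molecules says: add 18.1 kcal/mol to its electronic reaction energy; margin 2.1 kcal/mol. The margin is too narrow for some kinds of joining, though, whose correction is only about 15 kcal/mol. Counting this class alone, 182 steps give a median correction of +17.7 kcal/mol, four in five between +15.7 kcal/mol and +19.3 kcal/mol; the step told here stands inside that range. The reaction energy in free energy of a further step of this class is estimated as its electronic reaction energy plus 17.7 kcal/mol, the margin being 2.0 kcal/mol, that range's farthest reach from its median, which covers at least four in five of the counted steps; the two margins come from how far the corrections scatter; the error of the level itself is in neither. The rule by the count of molecules, worked on this step, gives -30.9 kcal/mol where the calculation has -33.1 kcal/mol: 2.2 kcal/mol apart, outside that rule's margin of 2.1 kcal/mol. The class's rule, worked likewise: -49.0 kcal/mol plus 17.7 kcal/mol gives -31.3 kcal/mol, and that lies 1.8 kcal/mol from the computed -33.1 kcal/mol, inside the class's margin of 2.0 kcal/mol; here the class's rule comes nearer.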